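A: Start from the drawings. The hydrogen member is `C=[C:3]=[N:1]/[CH:4]=[CH:2]/N`, the methyl member `C=[C:3]=[N:1]/[C:4](C)=[CH:2]/N`. C3 is the middle carbon of a cumulated unit, flanked by a methylene end and by N1. C2 carries the amino group. C4 stands between N1 and C2.

B: And the change between the two?

A: Only the group on C4, hydrogen in one, methyl in the other. The new bond is C2-C3, which closes a ring, as in `C=[C:3]=[N:1]/[CH:4]=[CH:2]/N>>C=[C:3]1[N:1]=[CH:4][CH:2]1N`. C4 is next to C2 and takes no part in that bond itself.

B: What would one say from the structures alone?

A: The forecaster reasoned that a methyl group on an inner carbon of the chain would bias it toward the coiled arrangement that closure needs. It reasoned that the methyl group would also feed some electron density into the chain, and that this would ease a shift of density from the enamine part toward C3. It expected no penalty from a methyl group that would end on the imine carbon of the ring. The forecaster expected the methyl member to have the slightly lower barrier.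

B: Then state the convention before any energy.

A: Here it is: unless something else is named, an energy here is an electronic energy at ωB97M-V/def2-TZVP on geometries from B3LYP-D3(BJ)/def2-SVP in the gas phase, and a barrier is counted from the minimum at the reactant end of the path. On the direction, the blind forecast that the methyl member would have the lower barrier holds: the barrier in electronic energy above the minimum at the reactant end of the path at ωB97M-V/def2-TZVP//B3LYP-D3(BJ)/def2-SVP in the gas phase for the methyl member, 28.6 kcal/mol, is lower than that for the hydrogen member, 32.0 kcal/mol.

B: How wide is the gap?

A: In the calculation, the barrier in electronic energy above the minimum at the reactant end of the path at ωB97M-V/def2-TZVP//B3LYP-D3(BJ)/def2-SVP in the gas phase of the methyl member lies 3.4 kcal/mol below that of the hydrogen member. The blind forecast of 0.8 kcal/mol for the gap by which the methyl member would lie below the other, both barriers taken in electronic energy above the minimum at the reactant end of the path at ωB97M-V/def2-TZVP//B3LYP-D3(BJ)/def2-SVP in the gas phase, came out 2.6 kcal/mol too small.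

B: Now the saddle points. What do bond order and charge mean here?

A: For both members, the charges are IAO charges and the bond orders are of Wiberg's kind, in the IAO basis, at B3LYP-D3(BJ)/def2-SVP. As to the place on the path, the transition state is central in both members.

B: And C2-C3, with the two atoms it joins?

A: Set side by side, the two members are about the same in the share of its change in bond order that C2-C3 has made, the charge on C2 and the charge on C3, all at the transition state.

B: Where does the step end in each case?

A: At the product end, the reaction energy in electronic energy between the minima at the two ends of the path at ωB97M-V/def2-TZVP//B3LYP-D3(BJ)/def2-SVP in the gas phase for the methyl member, -2.9 kcal/mol, is lower than that for the hydrogen member, 2.7 kcal/mol.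

B: What do the geometries' own energies give?

A: The optimised structures yield a barrier for the hydrogen member of 34.9 kcal/mol in electronic energy above the minimum at the reactant end of the path at B3LYP-D3(BJ)/def2-SVP in the gas phase. Beside it stands a barrier for the methyl member of 31.1 kcal/mol in electronic energy above the minimum at the reactant end of the path at B3LYP-D3(BJ)/def2-SVP in the gas phase.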